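Let us put the step on the board: `c1ccc([N+:4](=[CH2:2])[O-:9])cc1.CCOC[C:1]#[CH:3]>>CCOC[C:1]1=[CH:3][O:9][N:4](c2ccccc2)[CH2:2]1`. We have two bonds to make, C2-C1 and O9-C3. No bond is drawn as breaking outright, yet C2-N4 drops to a single bond, and C1-C3, drawn triple in r-side alkyne form, is drawn double in the product. C1 carries the ethoxymethyl group and C3 carries a hydrogen. On the other partner, C2 is the methylene end, while N4 bears the phenyl group and O9. N4 has the formal positive charge and O9 the formal negative one, and the product has neither. The product's ring holds five atoms: C1, C3, O9, N4 and C2.

The step drawn here, read from left to right, is a 1,3-dipolar cycloaddition of a nitrone to an alkyne.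

We have the saddle point and the minima on both sides optimised at B3LYP-D3(BJ)/def2-SVP, and every other level we look at today is a single point on those same structures. So we have two questions for the board. How high does the saddle point stand above the two molecules? And how far does that number differ from level to level, with the structures kept?

Unless something else is named, barriers are counted from the separated molecules and given in electronic energy, in the gas phase, at B3LYP-D3(BJ)/def2-SVP.

We take the shifts ahead of the barriers, one name after another. Our opening case keeps the basis set: set against B3LYP-D3(BJ)/def2-SVP, B3LYP/def2-SVP//B3LYP-D3(BJ)/def2-SVP raises the barrier, counted from the separated molecules, by 7.4 kcal/mol; both barriers are in electronic energy in the gas phase. The second case changes the basis set: set against B3LYP-D3(BJ)/def2-SVP, B3LYP-D3(BJ)/def2-TZVP//B3LYP-D3(BJ)/def2-SVP raises the barrier, counted from the separated molecules, by 4.3 kcal/mol; both barriers are in electronic energy in the gas phase. Then we turn to a new name on the original basis set: set against B3LYP-D3(BJ)/def2-SVP, PBE0-D3(BJ)/def2-SVP//B3LYP-D3(BJ)/def2-SVP lowers the barrier, counted from the separated molecules, by 1.3 kcal/mol; both barriers are in electronic energy in the gas phase. A further name on that basis set comes next: set against B3LYP-D3(BJ)/def2-SVP, ωB97X-D/def2-SVP//B3LYP-D3(BJ)/def2-SVP raises the barrier, counted from the separated molecules, by 2.8 kcal/mol; both barriers are in electronic energy in the gas phase. Our final case changes name and basis set at once: set against B3LYP-D3(BJ)/def2-SVP, M06-2X/6-31G(d)//B3LYP-D3(BJ)/def2-SVP raises the barrier, counted from the separated molecules, by 2.2 kcal/mol; both barriers are in electronic energy in the gas phase.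

Now the barriers themselves, in that same order, with the geometry's own level at the head. For our reference, the calculation gives a 5.5 kcal/mol barrier in electronic energy above the separated molecules at B3LYP-D3(BJ)/def2-SVP in the gas phase. The opening case carries a 12.9 kcal/mol barrier in electronic energy above the separated molecules at B3LYP/def2-SVP//B3LYP-D3(BJ)/def2-SVP in the gas phase. The second case carries a 9.8 kcal/mol barrier in electronic energy above the separated molecules at B3LYP-D3(BJ)/def2-TZVP//B3LYP-D3(BJ)/def2-SVP in the gas phase. With the new name we write down a 4.2 kcal/mol barrier in electronic energy above the separated molecules at PBE0-D3(BJ)/def2-SVP//B3LYP-D3(BJ)/def2-SVP in the gas phase. The further name brings an 8.3 kcal/mol barrier in electronic energy above the separated molecules at ωB97X-D/def2-SVP//B3LYP-D3(BJ)/def2-SVP in the gas phase. Our final case comes with a 7.7 kcal/mol barrier in electronic energy above the separated molecules at M06-2X/6-31G(d)//B3LYP-D3(BJ)/def2-SVP in the gas phase.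

And the product side of the step: how much energy lies between the two ends? Our reference carries a -56.6 kcal/mol reaction energy in electronic energy between the separate, relaxed molecules of the two sides at B3LYP-D3(BJ)/def2-SVP in the gas phase. In the same order come a -50.7 kcal/mol reaction energy in electronic energy between the separate, relaxed molecules of the two sides at B3LYP/def2-SVP//B3LYP-D3(BJ)/def2-SVP in the gas phase and a -48.0 kcal/mol reaction energy in electronic energy between the separate, relaxed molecules of the two sides at B3LYP-D3(BJ)/def2-TZVP//B3LYP-D3(BJ)/def2-SVP in the gas phase. The next two names carry a -64.7 kcal/mol reaction energy in electronic energy between the separate, relaxed molecules of the two sides at PBE0-D3(BJ)/def2-SVP//B3LYP-D3(BJ)/def2-SVP in the gas phase and a -61.9 kcal/mol reaction energy in electronic energy between the separate, relaxed molecules of the two sides at ωB97X-D/def2-SVP//B3LYP-D3(BJ)/def2-SVP in the gas phase. Our final case carries a -60.0 kcal/mol reaction energy in electronic energy between the separate, relaxed molecules of the two sides at M06-2X/6-31G(d)//B3LYP-D3(BJ)/def2-SVP in the gas phase.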